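Read from the drawing, `[CH2:5]=[N+:7]=[N-:8].C[C:3]#[C:2]c1c(F)c(F)c(F)c(F)c1F>>C[C:3]1=[C:2](c2c(F)c(F)c(F)c(F)c2F)[CH2:5][N:7]=[N:8]1` places a pentafluorophenyl ring on C2 and a methyl group on C3, while C5 is a methylene end and N8 is the terminal nitrogen.

As drawn, from left to right, this step is a 1,3-dipolar cycloaddition of a diazo compound to an alkyne.

Partner A is `[CH2:5]=[N+:7]=[N-:8]`, which bears C5, N7 and N8, and partner B is `C[C:3]#[C:2]c1c(F)c(F)c(F)c(F)c1F`, which bears C2 and C3.

Two bonds form, C5-C2 and N8-C3, and they close a five-membered ring of C2, C3, N8, N7 and C5. Each new bond joins a different pair of atoms: carbon to carbon at C5-C2, nitrogen to carbon at N8-C3. In the product C5-N7 drops to a single bond, and the triple bond C2-C3 ends as a double bond inside the ring. The two alkyne carbons carry different groups, so the drawing leaves several matters open. Which partner gives electrons to the other? How far has each new bond come at the transition state? How high is the climb, and where does the step end?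

Among the frontier orbitals, the gap from the HOMO of partner A to the LUMO of partner B at B3LYP-D3(BJ)/def2-SVP, 4.6 eV, is smaller than the gap from the HOMO of partner B to the LUMO of partner A at B3LYP-D3(BJ)/def2-SVP, 5.4 eV. For the atoms themselves, by bond order is meant the Wiberg bond order in the IAO basis, by charge the IAO charge, at B3LYP-D3(BJ)/def2-SVP. Partner A has C5 with a charge of -0.42 e at the reactant end of the path and C5 with a charge of -0.29 e at the transition state. Partner B has C2 with a charge of -0.08 e at the reactant end of the path and C2 with a charge of -0.10 e at the transition state.

Now the geometry of the saddle point. The optimised structure has C5-C2 at 2.27 Å and N8-C3 at 2.30 Å. The product end of the path has C5-C2 measuring 1.50 Å at the product end of the path and N8-C3 measuring 1.43 Å. How far have these bonds come in electronic terms? The bond order of C5-C2 at the transition state, 0.29, and that of N8-C3, 0.26, are about the same, and on average the two forming bonds stand at 26% of their change in bond order at the transition state. For the bonds already in place, the calculation shows C5-N7 with a bond order of 1.34, C2-C3 with a bond order of 2.43 and N7-N8 with a bond order of 2.29. The motion across the saddle point is a single imaginary frequency of 445i cm-1. Within that motion, C5-C2 makes up 62% of the stretching of the two forming bonds in the imaginary mode, and N8-C3 makes up 38% of the stretching of the two forming bonds in the imaginary mode.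

Where does this structure lie between reactant and product? The transition state is early, and the path has a single stage.

That leaves the energies. Unless something else is named, barriers are counted from the complex of the two partners and given in electronic energy, in the gas phase, at B3LYP-D3(BJ)/def2-TZVP//B3LYP-D3(BJ)/def2-SVP. The climb comes out as a barrier of 20.3 kcal/mol in electronic energy above the complex of the two partners at B3LYP-D3(BJ)/def2-TZVP//B3LYP-D3(BJ)/def2-SVP in the gas phase. The step ends with a -44.4 kcal/mol reaction energy in electronic energy between the minima at the two ends of the path at B3LYP-D3(BJ)/def2-TZVP//B3LYP-D3(BJ)/def2-SVP in the gas phase. On the same geometries the more reliable ωB97M-V/def2-TZVP gives this step a reaction energy of -52.7 kcal/mol.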